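Question: how does `C=CC(=O)CC(C)N` break apart into `C=C(C)N` and `C=CC=O`, in what sequence do the bonds change, and how high is the barrier?

The labelled reaction is `C=C[C:9](=O)[CH2:2][CH:6](C)N>>C[C:6](N)=[CH2:2].C=C[CH:9]=O`. Read the groups off the drawing. C6 bears a methyl group, an amino group, the hydrogen H6 and the methylene carbon C2. C2 is joined on its other side to C9. C9 is the carbon of a ketone group and also carries a vinyl group. To reach the products, C6-H6 breaks and C9-H6 forms, so the hydrogen moves from the amine-bearing carbon to the carbonyl carbon. C2-C9 breaks, which separates the two fragments. C6-C2 rises to a double bond. The reacting atoms H6, C6, C2 and C9 make a ring of four atoms at the transition state.

What would one expect from the structures alone? The forecaster reasoned that a ring of four atoms would make the hydrogen shift costly. The forecaster thought that H6 would leave C6 like a hydride and that the nitrogen lone pair would steady the positive character left on C6. It reasoned that the carbonyl carbon should accept the hydride readily and that the oxygen would hold the extra electron density for a while. The forecaster concluded that the release of the hydrogen from C6 would start the change, with its arrival at C9 expected afterwards. The forecaster pictured a single transition state but a path in two stages, with the carbon-carbon cleavage expected in the second one. The forecaster judged that the transition state would lie midway. The forecaster expected the amino group to bring the barrier below the usual range for four-centre shifts.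

Now the path itself. Two conventions apply throughout: barriers are counted from the minimum at the reactant end of the path; unless something else is named they are given in electronic energy, in the gas phase, at B3LYP-D3(BJ)/def2-SVP. Also, by bond order is meant the Wiberg bond order in the IAO basis, by charge the IAO charge.

Look at the three bonds near the reactant end, and note where H6 stands between its two carbons: at 2% of the stretch of the path in which the bonds change the electronic energy at B3LYP-D3(BJ)/def2-SVP in the gas phase is 22.6 kcal/mol above the minimum at the reactant end of the path, with C9-H6 at 1.89 Å (bond order 0.05), C6-H6 at 1.14 Å (0.86), C2-C9 at 1.54 Å (0.94).

Where does the top of the path lie? The calculation finds that the transition state comes at 30% of the stretch of the path in which the bonds change. On the position: the blind forecast that the transition state would be central holds: judged by how far the bond changes have come, the transition state is central.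

The climb to that point comes out as a barrier of 55.8 kcal/mol in electronic energy above the minimum at the reactant end of the path at B3LYP-D3(BJ)/def2-SVP in the gas phase. On the same geometries the calculation also gives a barrier of 60.2 kcal/mol in electronic energy above the minimum at the reactant end of the path at ωB97M-V/def2-TZVP//B3LYP-D3(BJ)/def2-SVP in the gas phase. On the height: the blind forecast of 48.0 kcal/mol for the barrier in electronic energy above the minimum at the reactant end of the path at B3LYP-D3(BJ)/def2-SVP in the gas phase came out 7.8 kcal/mol too low.

Do the bonds change as one or in sequence? For the two bonds to hydrogen, C6-H6 reaches half of its change at 21% of the stretch of the path in which the bonds change, and C9-H6 reaches half of its change at 25% of that stretch. For the carbon-carbon bond, C2-C9 reaches half of its change at 61% of that stretch. As for the sequence, along the path C6-H6 changes before C2-C9, and along the path C9-H6 changes before C2-C9. On the two bonds to H6: the blind forecast that C6-H6 would change before C9-H6 along the path does not hold: along the path C6-H6 and C9-H6 change together. On the shape of the path: the forecast that the path would run in two stages does not hold: the path has a single stage.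

What remains is the product end, where the thing to look at is the separation of C2 from C9 and the place of H6: at 98% of the stretch of the path in which the bonds change the electronic energy at B3LYP-D3(BJ)/def2-SVP in the gas phase is 31.0 kcal/mol above the minimum at the reactant end of the path, with C9-H6 at 1.12 Å (bond order 0.88), C6-H6 at 2.30 Å (0.00), C2-C9 at 2.34 Å (0.15).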